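Take the methoxy member first and look at the drawing. The alkyne `C[C:1]#[C:4]OC` has a methyl group on C1 and a methoxy group on C4. Its partner `[CH:9]#[N+:3][NH-:5]` is the same in all four members: a chain of three atoms with C9 at one end, N3 in the middle and N5 at the other end. Both ends carry one hydrogen, N3 has a formal positive charge and N5 a formal negative charge.

Now follow the reaction `[CH:9]#[N+:3][NH-:5].CO[C:4]#[C:1]C>>CO[c:4]1[cH:9][n:3][nH:5][c:1]1C`. Which bonds must form? Two of them: C9-C4 and N5-C1. What do they close? Count C9, N3, N5, C1 and C4, and you have a ring of five atoms at the transition state, the ring that the product `CO[c:4]1[cH:9][n:3][nH:5][c:1]1C` carries. The bonds N3-N5, C9-N3 and C4-C1 all stay in that ring.

What differs from member to member? Only the group on C4, the carbon that meets C9. Every member keeps its methyl group on C1. You can sort the four alkynes by the atom that joins the varied group to C4. In `CC#COC` and `CC#CSC` it is a heteroatom: oxygen in the methoxy group, sulfur in the methylthio group, each bearing a methyl group. In `CC#CCO` and `CC#CC#N` it is a carbon. That carbon is saturated and bears a hydroxyl in the hydroxymethyl group, and it has a triple bond to nitrogen in the cyano group. Every change sits directly on a reacting atom.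

What should these groups do to the barrier? The forecaster reasoned that the cyano group would lower the empty orbital of the alkyne sharply, and that this member would have the lowest barrier. The forecaster expected that the methylthio member would come next, since sulfur should stabilise charge of either sign on C4. The methoxy group was thought to be a pure donor that would leave the empty orbital high, so activation should be weak. The forecaster judged that the hydroxymethyl group would act as a saturated alkyl group without conjugation, and that this member would have the highest barrier.

How high are the barriers? For everything that comes now, energies are given in electronic energy at ωB97M-V/def2-TZVP//B3LYP-D3(BJ)/def2-SVP in the gas phase, unless something else is named, and a barrier is counted from the complex of the two partners. The blind forecast that the barriers would rise in the order the cyano member, the methylthio member, the methoxy member and the hydroxymethyl member holds as far as the calculation tells them apart: in rising order of the barrier in electronic energy above the complex of the two partners at ωB97M-V/def2-TZVP//B3LYP-D3(BJ)/def2-SVP in the gas phase: the cyano member, 12.5 kcal/mol; the methylthio member, 13.7 kcal/mol; the methoxy member, 14.9 kcal/mol, and the hydroxymethyl member, 15.6 kcal/mol, about the same. You are looking at a range of 3.1 kcal/mol between the lowest and the highest value of the barrier in electronic energy above the complex of the two partners at ωB97M-V/def2-TZVP//B3LYP-D3(BJ)/def2-SVP in the gas phase in the series.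

What else changes from member to member? Begin with the reaction energy. For the four ring closures, in rising order of the reaction energy in electronic energy between the minima at the two ends of the path at ωB97M-V/def2-TZVP//B3LYP-D3(BJ)/def2-SVP in the gas phase: the methoxy member, -110.5 kcal/mol; the cyano member, -108.0 kcal/mol; the methylthio member, -105.7 kcal/mol; the hydroxymethyl member, -104.6 kcal/mol. Does the reaction energy go along with the barrier here? Among the four members, in three of the five pairs that differ in both, the lower barrier in electronic energy above the complex of the two partners at ωB97M-V/def2-TZVP//B3LYP-D3(BJ)/def2-SVP in the gas phase goes with the lower reaction energy between the minima at the two ends of the path, in the other two with the higher: the two do not go one way together.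

Now for the forming bonds at the transition state; the bond orders are of Wiberg's kind, in the IAO basis, at B3LYP-D3(BJ)/def2-SVP. The transition state is early in all four members. In the calculation, the two forming bonds have made 17% of their change in bond order on average at the transition state of the cyano member, and the two forming bonds have made 16% of their change in bond order on average at the transition state of the hydroxymethyl member. For the two members joined through a heteroatom, the two forming bonds have made 16% of their change in bond order on average at the transition state of the methylthio member, and the two forming bonds have made 15% of their change in bond order on average at the transition state of the methoxy member. How evenly do the two bonds share that change? Here, in rising order of the synchronicity at the transition state: the methoxy member, 0.83; the hydroxymethyl member, 0.91, and the cyano member, 0.92, and the methylthio member, 0.95, about the same. Member by member, N5-C1 and C9-C4 are about equally far along at the transition state of the cyano member, and C9-C4 and N5-C1 are about equally far along at the transition state of the methylthio member. At the transition state of the hydroxymethyl member, C9-C4 and N5-C1 are about equally far along.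

Now the lengths of those two bonds, starting with C9-C4. The optimised structures have C9-C4 measuring 2.39 Å at the transition state of the cyano member and C9-C4 measuring 2.34 Å at the transition state of the methylthio member. The other two members have C9-C4 measuring 2.31 Å at the transition state of the hydroxymethyl member and C9-C4 measuring 2.23 Å at the transition state of the methoxy member. Does the C9-C4 distance go along with the barrier? Among the four members, in every pair that differs in both, the lower barrier in electronic energy above the complex of the two partners at ωB97M-V/def2-TZVP//B3LYP-D3(BJ)/def2-SVP in the gas phase goes with the longer C9-C4 distance at the transition state; in one further pair the barrier differs though that distance does not.

Now the other forming bond. For this one, in rising order of the length of N5-C1 at the transition state: the cyano member, 2.28 Å; the methylthio member, 2.39 Å; the hydroxymethyl member, 2.44 Å; the methoxy member, 2.61 Å. Does the N5-C1 distance go along with the barrier? Among the four members, in every pair that differs in both, the lower barrier in electronic energy above the complex of the two partners at ωB97M-V/def2-TZVP//B3LYP-D3(BJ)/def2-SVP in the gas phase goes with the shorter N5-C1 distance at the transition state.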